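`[CH:8]#[N+:3][S-:5].CS[CH:1]=[CH2:7]>>CS[C@H:1]1[CH:8]=[N:3][S:5][CH2:7]1`

`COC(=O)C[C:8]#[N+:3][S-:5].CS[CH:1]=[CH2:7]>>COC(=O)C[C:8]1=[N:3][S:5][CH2:7][C@@H:1]1SC`

Each of the two reactions drawn here, read from left to right, is a 1,3-dipolar cycloaddition of a nitrile sulfide to an alkene.

One change separates the two structures: the hydrogen member has a hydrogen on C8, and the (methoxycarbonyl)methyl member has a (methoxycarbonyl)methyl group there, a methylene carbon carrying a methyl ester. Remember where it sits: C8 is itself a reacting atom, and the changed group is bonded directly to an atom that takes a new bond. Everything else is shared. The nitrile sulfide is a chain of three atoms, with C8 triply bonded to N3, a positive charge drawn on N3 and a negative charge on S5. The alkene partner in both is methyl vinyl sulfide: C1 carries the methylsulfanyl group and is double-bonded to C7, a terminal methylene carbon. Two bonds form, C8-C1 and S5-C7, and nothing breaks outright as drawn. C8-N3 is triple in the reactant and double in the product, and C1-C7 drops to a single bond. Each product is a five-membered ring of C1, C8, N3, S5 and C7, with the methylsulfanyl group on C1. In the ring, C8 keeps the substituent of its member.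

The two barriers have one kind of zero: the separated molecules; no lower barrier is named where the two lie within 1.0 kcal/mol; one set of geometries, from the gas phase, serves both media; every barrier below is an electronic energy at B3LYP-D3(BJ)/def2-SVP.

In the gas phase the barrier is 5.9 kcal/mol for the hydrogen member and 3.4 kcal/mol for the (methoxycarbonyl)methyl member, a gap of 2.5 kcal/mol with the (methoxycarbonyl)methyl member as the lower.

For the hydrogen member the barrier in a conductor-like polarizable continuum model of acetonitrile is 9.1 kcal/mol, for the (methoxycarbonyl)methyl member it is 7.9 kcal/mol; between the two lies a gap of 1.2 kcal/mol, the (methoxycarbonyl)methyl member being the lower.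

Set against the gas phase, the conductor-like model of acetonitrile moves the hydrogen member's barrier by +3.2 kcal/mol and the (methoxycarbonyl)methyl member's by +4.5 kcal/mol; the (methoxycarbonyl)methyl member's barrier less the hydrogen member's makes a gap of -2.5 kcal/mol before the change and of -1.2 kcal/mol after, a move of 1.3 kcal/mol.

With 522 pairs of 364 reactions of this class counted, the sizes of the moves have these medians: 2.9 kcal/mol for a barrier, 0.6 kcal/mol for a gap; for eight of ten gaps the move is 1.2 kcal/mol or less; counted over the 284 pairs whose gap is called in the gas phase: the same order in the conductor-like model of acetonitrile in 235, the other order in 1, too close to call in 48; the count holds this pair too.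

For a further pair of this class, the gap in the gas phase carries over to the conductor-like model of acetonitrile as it is, within 1.2 kcal/mol in eight cases of ten; a barrier by itself moves by 2.9 kcal/mol in the median, at least twice as far as a gap (0.6 kcal/mol); these numbers leave aside how near the continuum model comes to the truth.

This pair's gap moves by 1.3 kcal/mol, beyond the 1.2 kcal/mol that eight of ten keep; the (methoxycarbonyl)methyl member has the lower barrier in the gas phase and in the conductor-like model of acetonitrile alike: the order holds.

How often such an estimate holds was counted on some computed cases of the class; for further cases it may hold less often.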